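How does formamide add to this imine with an allene on it, and how high is the barrier of the step?

Start with the groups at the reacting atoms, as drawn in `N[CH:2]=O.[H]/[N:8]=[CH:6]/[CH:5]=[C:7]=C>>C=[C:7]([C:2](N)=O)/[CH:5]=[CH:6]\[NH2:8]`. In this step, as in every member of its class, a carbon-carbon bond forms, a hydrogen-nitrogen bond forms, a carbon-hydrogen bond breaks, a carbon-carbon single bond becomes a double bond, a carbon-carbon double bond becomes a single bond and a carbon-nitrogen double bond becomes a single bond; the members are steps that start from two molecules, all from a public data set and recomputed here. Of a structure only the changing bonds, and which of them have an atom in common, decide on membership; 9 non-hydrogen atoms is the largest member's size.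

In formamide, C2 carries an amino group, a doubly bonded oxygen and the hydrogen H2. In the partner, N8 is the imine nitrogen: it bears one hydrogen of its own and a double bond to C6. C6 carries one hydrogen and is joined to C5. C5 also carries one hydrogen and has a double bond to C7, the central carbon of the allene, whose other double bond runs to a terminal methylene. C2 and C7 are the two carbons that must join, and H2 has to reach N8 at the other end of the chain. In this one step, C2-H2 breaks, N8-H2 forms and C2-C7 forms. N8-C6 drops to a single bond, C5-C6 rises to a double bond and C7-C5 drops to a single bond. At the saddle point the reacting atoms C2, C7, C5, C6, N8 and H2 form a ring of six atoms. In the product, C7 bears C2, now the carbon of a primary amide, and N8 bears two hydrogens as an amino group on the new C5-C6 double bond.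

On geometries from B3LYP-D3(BJ)/def2-SVP throughout: electronic energies in the gas phase, with barriers from the separated molecules. +8.5 kcal/mol: by so much this step's barrier moves from B3LYP-D3(BJ)/def2-SVP, 27.4 kcal/mol, to ωB97M-V/def2-TZVP, 35.9 kcal/mol. Over 51 steps of the class, computed alike, that change has a median of +7.4 kcal/mol; its middle eight tenths run from +6.2 kcal/mol to +9.9 kcal/mol: this step lies inside that span. The barrier at ωB97M-V/def2-TZVP of a next step computed alike is estimated by its barrier at B3LYP-D3(BJ)/def2-SVP with the class's median added, give or take 2.5 kcal/mol: eight of ten or more of the counted steps lay inside. This step's own barriers, 27.4 kcal/mol at B3LYP-D3(BJ)/def2-SVP and 35.9 kcal/mol at ωB97M-V/def2-TZVP, differ by 8.5 kcal/mol; adding the median gives 34.8 kcal/mol and leaves 1.1 kcal/mol: within the allowance. The 51 steps counted include this step.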